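`FC(F)(F)c1ccc([N:9]=[N+:8]=[N-:7])cc1.c1cc([C:3]#[CH:4])ccn1`

Two bonds have to be made, N9-C4 and N7-C3, and none has to be broken outright, in `FC(F)(F)c1ccc([N:9]=[N+:8]=[N-:7])cc1.c1cc([C:3]#[CH:4])ccn1>>FC(F)(F)c1ccc(-[n:9]2[n:8][n:7][c:3](-c3ccncc3)[cH:4]2)cc1`. The step drawn here, read from left to right, is a 1,3-dipolar cycloaddition of an azide to an alkyne. The azide is a benzene ring with the azide group on one carbon and a trifluoromethyl group on the carbon opposite. Its three nitrogens form a chain. N9 is bonded to the benzene ring, N8 is the middle nitrogen and carries a formal plus charge, and N7 is the end nitrogen and carries a formal minus charge. The alkyne is a pyridine ring with the triple bond on the carbon opposite the ring nitrogen. C3 is the alkyne carbon bonded to that pyridine ring, and C4 is the end carbon, which carries one hydrogen. As drawn, N9-N8 and N8-N7 are double bonds in the azide, and C4-C3 is a triple bond in the alkyne. In the product, N9, N8, N7, C3 and C4 make up one five-membered ring, and all three of those bonds are ring bonds. On that ring, N9 carries the benzene ring, C3 carries the pyridine ring, C4 carries its hydrogen, and N8 and N7 carry nothing further. The two substituted atoms N9 and C3 are not neighbours: C4 stands between them. The product has no formal charges. Every structure stays as optimised in the gas phase; a solvent model changes the energy alone; each barrier stands above the separated molecules; barriers are told in electronic energy, at B3LYP-D3(BJ)/def2-SVP. This step has a barrier of 15.1 kcal/mol in the gas phase and one of 16.2 kcal/mol in a conductor-like polarizable continuum model of acetonitrile: the change of medium shifts the barrier by +1.1 kcal/mol. Taking the 486 counted steps of the class together, a median shift of +2.0 kcal/mol is found, and a span of +1.0 kcal/mol to +3.1 kcal/mol for eight of ten; this step belongs to those counted and lies within that span. If a further step of this class is in question, its barrier in the gas phase plus 2.0 kcal/mol stands for the one in the conductor-like model of acetonitrile; the margin that goes with the estimate is 1.1 kcal/mol, the span's greatest distance from the median; the margin takes up the spread of the shift: how near a continuum model comes to a real solvent is another matter; the margin of this class is larger than half of its median shift (1.1 kcal/mol against 2.0 kcal/mol): in eight of ten counted steps the barrier shifts the same way, by +1.0 kcal/mol at one end and +3.1 kcal/mol at the other. Taking this step as the case, 15.1 kcal/mol plus 2.0 kcal/mol is 17.1 kcal/mol; in the conductor-like model of acetonitrile the calculation finds 16.2 kcal/mol, a distance of 0.9 kcal/mol, inside the margin; with nothing added the gap would be 1.1 kcal/mol.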